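Student: How high is the barrier when `COC(=O)CN=O` splits into `C=C=O` and `CON=O`, and what does the transition state look like?

Tutor: Let me start with what a forecaster thought who saw only the drawn structures. The forecaster pictured a single motion through a small ring of reacting atoms. It reasoned that a ring of this kind would give poor orbital overlap, so the climb should be a costly one. The forecaster thought that the nitroso nitrogen would accept a lone pair of the methoxy oxygen, and that this should help somewhat. The forecaster argued that two single bonds would have to be given up to a great extent before the new bond and the cumulated double bonds could pay anything back. It reasoned further that turning an ester into a ketene and a nitrite should cost energy overall. From a costly and energy-consuming step the forecaster inferred a transition state on the product side. The bond from the methylene carbon to nitrogen was expected to be strongly stretched there, while the new bond from oxygen to nitrogen was expected to stand clearly above its final length.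

Now read the structures yourself before any number comes in. In `C[O:6][C:1](=O)[CH2:9][N:7]=O` the methoxy oxygen O6 sits on the carbonyl carbon C1, C1 is joined to the methylene carbon C9, and C9 carries the nitroso nitrogen N7. In the products O6 is attached to N7. O6-N7 forms, C9-N7 breaks and C1-O6 breaks. The carbon pair C9-C1 rises to a double bond, which is the ketene. The atoms O6, C1, C9 and N7 make up the ring of four atoms at the transition state.

Geometry is the natural place to begin. For the new bond, the optimised saddle point has an O6-N7 distance of 1.80 Å at the transition state, against an O6-N7 distance of 1.40 Å at the product end of the path. On this distance, the blind forecast of 1.85 Å for O6-N7 at the transition state is 0.05 Å longer than the calculated value and counts as a hit. The bond between carbon and nitrogen starts from a C9-N7 distance of 1.50 Å at the reactant end of the path, and the calculation finds a C9-N7 distance of 2.56 Å at the transition state. The forecast of 2.05 Å for C9-N7 is 0.51 Å shorter than the calculated value. The third bond of the ring, the one that releases the methoxy oxygen, goes from a C1-O6 distance of 1.34 Å at the reactant end of the path to a C1-O6 distance of 1.87 Å at the transition state.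

Lengths alone do not tell you how much bonding is left, and for that we turn to bond orders. A word on terms: by bond order is meant the Wiberg bond order in the IAO basis, by charge the IAO charge, at B3LYP-D3(BJ)/def2-SVP. The computed saddle point carries a bond order of 0.54 for O6-N7 at the transition state and a bond order of 0.20 for C9-N7. Beside them stand a bond order of 0.37 for C1-O6 and a bond order of 1.49 for C9-C1. Expressed as progress, O6-N7 has covered 51% of the way to its product bond order, and C9-N7 has covered 80% of the way to its product bond order. For the ester bond, C1-O6 has covered 67% of the way to its product bond order. Over the whole set, the three forming and breaking bonds have made 66% of their change in bond order on average. Regarding where the saddle point lies on the path, the blind forecast that the transition state would be late holds: the transition state is late.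

You may also ask what the atoms are doing at the very top. The structure has a single imaginary frequency of 343i cm-1, and of the stretching of the three forming and breaking bonds in the imaginary mode, C1-O6 makes up 72%.

That leaves the energies, and they need a convention: barriers are counted from the minimum at the reactant end of the path; unless something else is named they are given in electronic energy, in the gas phase, at ωB97M-V/def2-TZVP//B3LYP-D3(BJ)/def2-SVP. The two fragments lie at a reaction energy of 26.6 kcal/mol in electronic energy between the minima at the two ends of the path at ωB97M-V/def2-TZVP//B3LYP-D3(BJ)/def2-SVP in the gas phase. The climb to the ring of four atoms comes out as a barrier of 54.9 kcal/mol in electronic energy above the minimum at the reactant end of the path at ωB97M-V/def2-TZVP//B3LYP-D3(BJ)/def2-SVP in the gas phase. As to that height, the blind forecast of 48.0 kcal/mol for the barrier in electronic energy above the minimum at the reactant end of the path at ωB97M-V/def2-TZVP//B3LYP-D3(BJ)/def2-SVP in the gas phase lies 6.9 kcal/mol under the calculated value.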